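In `Cl[C:1]#[N+:5][O-:9].O=C[C:2](Cl)=[CH2:3]>>O=C[C@:2]1(Cl)[O:9][N:5]=[C:1](Cl)[CH2:3]1` the bonds to be made are C1-C3 and O9-C2, while C1-N5 drops to a double bond and C3-C2 drops to a single bond. As drawn, from left to right, this step is a 1,3-dipolar cycloaddition of a nitrile oxide to an alkene. The nitrile oxide `Cl[C:1]#[N+:5][O-:9]` is a chain of three reacting atoms, C1, N5 and O9, with a chlorine atom on C1 as its sole substituent. As drawn, C1 is triply bonded to N5, N5 carries a formal positive charge, and the terminal O9 carries a formal negative charge. The alkene `O=C[C:2](Cl)=[CH2:3]` has its double bond between C2 and C3. C2 bears a chlorine atom and a formyl group; C3 is a methylene end with two hydrogens and no other substituent. The pairing as drawn joins the carbon end of the nitrile oxide, C1, to the methylene end, C3, and its oxygen end, O9, to the substituted carbon, C2. The formyl group and both chlorine atoms stay on the carbons that carry them, and every atom keeps its drawn neighbours: the step cuts no bond outright. At the saddle point the reacting atoms form a ring of five atoms. The product `O=C[C@:2]1(Cl)[O:9][N:5]=[C:1](Cl)[CH2:3]1` holds a new five-membered ring of three carbons, one nitrogen and one oxygen, with a carbon-nitrogen double bond in the ring and with the formal charges gone. In it C1 bears chlorine, C3 is a ring methylene, and C2 is a stereocentre drawn in one configuration, with chlorine, the formyl group, O9 and C3 as its four substituents. Geometries from B3LYP-D3(BJ)/def2-SVP; on them electronic energies in the gas phase, barriers from the complex of the two partners. Counted from the separated molecules this step's barrier at B3LYP-D3(BJ)/def2-SVP is 1.0 kcal/mol: the two first bind to a complex 6.2 kcal/mol below them, and it is from that complex that the climb to the saddle point starts; so the barriers here count from it. Keep basis-set superposition in mind: with a double-zeta basis, partners that sit close use each other's basis functions, so the complex and the saddle point both come out a few kcal/mol too low relative to the separated molecules. From B3LYP-D3(BJ)/def2-SVP to ωB97M-V/def2-TZVP this step's barrier goes from 7.2 kcal/mol to 11.5 kcal/mol: by +4.3 kcal/mol. Over 1,474 steps of the class, computed alike, that change has a median of +2.7 kcal/mol; its middle eight tenths run from +1.7 kcal/mol to +3.5 kcal/mol: this step lies over the upper end of that span. What to allow for on a next step of this class computed alike: 1.0 kcal/mol around the barrier at B3LYP-D3(BJ)/def2-SVP with the class's median added, as in eight of ten or more of these steps. On this step itself 7.2 kcal/mol with the median added gives 9.9 kcal/mol, 1.6 kcal/mol from the 11.5 kcal/mol at ωB97M-V/def2-TZVP: outside that allowance; without the median added the miss is 4.3 kcal/mol; this step is one of the 1,474 steps counted.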